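Trust nothing that cannot be pointed to, and start with the groups on the reacting atoms. The reaction as drawn is `Clc1ccc([N:3]=[N+:7]=[N-:1])cc1.OC[C:4]#[CH:6]>>OC[c:4]1[n:1][n:7][n:3](-c2ccc(Cl)cc2)[cH:6]1`. On the azide, N3 carries a chlorophenyl ring, with the chlorine opposite the point of attachment. N7 stands in the middle of the chain and bears the formal positive charge, while N1 at the open end bears the formal negative charge. On the alkyne, C4 carries the hydroxymethyl group, whose oxygen lies one carbon away from C4, and C6 carries only a hydrogen.

As drawn, from left to right, this step is a 1,3-dipolar cycloaddition of an azide to an alkyne.

Two bonds form, N3-C6 and N1-C4. Check the drawing for who ends up joined to whom: N3, the nitrogen with the aryl ring, goes to C6, the carbon with the hydrogen, and N1 goes to C4, the carbon with the hydroxymethyl group. N7 takes no new partner and stays between N3 and N1. The product as drawn holds a ring of five atoms, three of them nitrogen and two of them carbon. Read around that ring, the atoms run N3, N7, N1, C4, C6 and back to N3.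

Drawings carry no numbers, and numbers need terms before they mean anything. Unless the sentence names something else, read every energy as electronic energy at B3LYP-D3(BJ)/def2-SVP in the gas phase and every barrier as measured from the complex of the two partners. Bond orders are Wiberg bond orders in the IAO basis and charges are IAO charges.

Take the pairs N3 with C6 and N1 with C4: how far apart do they stand on the climb, and at what energy? 25% of the way along the stretch of the path in which the bonds change, the electronic energy at B3LYP-D3(BJ)/def2-SVP in the gas phase lies 21.3 kcal/mol above the complex of the two partners; N3-C6 measures 2.27 Å (bond order 0.21), N1-C4 measures 2.25 Å (0.23).

Where does the transition state lie? The transition state comes at 31% of the stretch of the path in which the bonds change. How high does it stand? The calculation finds a 21.7 kcal/mol barrier in electronic energy above the complex of the two partners at B3LYP-D3(BJ)/def2-SVP in the gas phase. Beside it stands a 24.4 kcal/mol barrier in electronic energy above the complex of the two partners at ωB97M-V/def2-TZVP//B3LYP-D3(BJ)/def2-SVP in the gas phase.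

How far have the two forming bonds come there, counted in bond order? At the transition state the two forming bonds stand, on average, at 22% of their change in bond order; under 40% counts as early and over 60% as late, so it is early; the per cent of the stretch measures something else, the place on the way. Along the path the bonds change in one stage.

Now look again at N3-C6 and N1-C4, past the saddle point: what lengths and bond orders do they show? 73% of the way along the stretch of the path in which the bonds change, the electronic energy at B3LYP-D3(BJ)/def2-SVP in the gas phase lies 11.4 kcal/mol below the complex of the two partners; N3-C6 measures 1.80 Å (bond order 0.83), N1-C4 measures 1.60 Å (0.97). Still, from the point at 73% of that stretch the energy has 52.0 kcal/mol yet to fall to the minimum at the product end of the path. The step shows a -63.4 kcal/mol reaction energy in electronic energy between the minima at the two ends of the path at B3LYP-D3(BJ)/def2-SVP in the gas phase.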